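`CC(C)(C)[C@@H:7]1[CH2:5][C:8](=O)[CH2:1]1`

The bonds at issue are C5-C7, C1-C8, C5-C8 and C7-C1, and the labelled reaction shows what becomes of each: `CC(C)(C)[C@@H:7]1[CH2:5][C:8](=O)[CH2:1]1>>CC(C)(C)[CH:7]=[CH2:1].O=[C:8]=[CH2:5]`. As drawn, from left to right, this step is a [2+2] cycloreversion of a cyclobutanone to a ketene and an alkene. The reactant, `CC(C)(C)[CH:7]1[CH2:5][C:8](=O)[CH2:1]1`, has a four-membered ring that runs from C7 through C5 to C8, on through C1 and back to C7. C8 is the carbonyl carbon: it has a double bond to oxygen outside the ring and single bonds to C5 and C1. Both C5 and C1 are methylene carbons, each bearing two hydrogens and each bonded to C7 as well as to C8. C7 is the one ring atom with no bond to C8, and it carries one hydrogen and a tert-butyl group, whose quaternary carbon is bonded directly to C7. That group is the only carbon substituent on the ring. Two ring bonds break, C5-C7 and C1-C8. They stand opposite each other in the ring, so the four ring atoms separate into two pairs, C5 with C8 and C7 with C1. No bond joins atoms that were unconnected in the reactant: C5-C8 and C7-C1 are single bonds of the ring, and each rises to a double bond. The pair C5 and C8 becomes the ketene `[CH2:5]=[C:8]=O`, in which C8 bears the oxygen and a double bond to C5, and C5 bears two hydrogens. The pair C7 and C1 becomes the alkene `[CH2:1]=[CH:7]C(C)(C)C`, in which C7 bears the hydrogen and the tert-butyl group, and C1 is a methylene end. Both barriers count from the reactant at its lowest located minimum, at B3LYP-D3(BJ)/def2-SVP in the gas phase, with geometries and harmonic frequencies of that level; in this class one molecule passes through the saddle point. Vibrations keep half a quantum each even at absolute zero: the zero-point energy; its change on the way to the saddle point goes into the barrier. In electronic energy 50.4 kcal/mol, with zero-point energy 48.2 kcal/mol: this reaction's correction comes to -2.2 kcal/mol. Over 44 counted reactions of the class: a median of -2.2 kcal/mol, -2.6 kcal/mol to -2.0 kcal/mol for four in five. What to try on a further reaction of the class: take off 2.2 kcal/mol, allow a margin of 0.4 kcal/mol; at least four cases in five stayed inside that. Here: 48.2 kcal/mol with the median correction, 48.2 kcal/mol by the calculation: 0.0 kcal/mol apart, inside the margin.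

How often such an estimate holds was counted on some computed cases of the class; for further cases it may hold less often.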